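Let us start with what the forecaster could see, and what not. On the board stood the drawn structures, the bonds that change, the method and the medium; no energy, no distance and no charge from the calculation. The reaction is `[O:4]=[CH2:3].C/[C:1](C1CC1)=[O+:6]\[O-:8]>>C[C@@:1]1(C2CC2)[O:4][CH2:3][O:8][O:6]1`, and partner A is `[CH2:3]=[O:4]`, which bears C3 and O4, and partner B is `C/[C:1](=[O+:6]\[O-:8])C1CC1`, which bears C1, O6 and O8. Reading the drawing, C1 carries a methyl group and a cyclopropyl group, O6 bears the formal positive charge and O8 the formal negative one. C1-O4 forms and O8-C3 forms, so a five-membered ring with three oxygen atoms closes in `C[C@@]1(C2CC2)OCOO1`.

Now the reasoning. The forecaster pictured one step in which both new bonds are made. It reasoned that O8 should be the nucleophilic end of its molecule and C1 the electrophilic end. The forecaster judged the small carbonyl compound to be as open and as electrophilic as such a reagent could be, so the strongest contact was expected between O8 and C3. The forecaster thought that the two carbon groups on C1 would encumber that end, and that the cyclopropyl group would feed electron density into the starting molecule and make C1 slow to bond. O8-C3 was therefore expected to be the tighter contact at the saddle point, and C1-O4 was expected to remain the longer one. On the energy, the forecaster assumed that an unsubstituted relative would react with almost nothing to climb, and that the two groups on C1 should bring a real climb above the separated molecules. The forecaster argued that much energy would be released and that the new bonds would still be long, so the saddle point should lie close to the reactant side.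

We turn to the optimised saddle point, which has a single imaginary frequency of 182i cm-1. We take the geometry one bond at a time, and on the side of the substituted carbon we find C1-O4 measuring 2.29 Å at the transition state. For this distance, the forecast of 2.35 Å for C1-O4 came out 0.06 Å too long, which counts as a hit. Across the ring, the structure has O8-C3 measuring 1.96 Å. The forecast of 1.95 Å for O8-C3 came out 0.01 Å too short, which counts as a hit.

Distances are one measure of how far the bonds have come, and bond orders are another. A word on definitions: by bond order is meant the Wiberg bond order in the IAO basis, by charge the IAO charge, at B3LYP-D3(BJ)/def2-SVP. On that scale, C1-O4 has covered 14% of the way to its product bond order at the transition state, and O8-C3 has covered 28% of the way to its product bond order. We can also say that on average the two forming bonds stand at 21% of their change in bond order. As to where along the path this point lies, the blind forecast that the transition state would be early holds: the transition state is early.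

What is left is the height. Our convention, before any energy goes on the board: barriers are counted from the separated molecules; unless something else is named they are given in electronic energy, in the gas phase, at ωB97X-D/def2-TZVP//B3LYP-D3(BJ)/def2-SVP. At the level of the geometry itself the calculation returns a barrier of -13.1 kcal/mol in electronic energy above the separated molecules at B3LYP-D3(BJ)/def2-SVP in the gas phase. Splitting that number, we have an electronic distortion energy of partner A of 5.2 kcal/mol at B3LYP-D3(BJ)/def2-SVP in the gas phase and an electronic distortion energy of partner B of 7.4 kcal/mol at B3LYP-D3(BJ)/def2-SVP in the gas phase. Against these stands an electronic interaction energy of -25.8 kcal/mol between the two distorted partners at the transition state at B3LYP-D3(BJ)/def2-SVP in the gas phase. The whole step comes with a -47.4 kcal/mol reaction energy in electronic energy between the separate, relaxed molecules of the two sides at ωB97X-D/def2-TZVP//B3LYP-D3(BJ)/def2-SVP in the gas phase. With the refined energies on the same geometry we arrive at a barrier of -6.2 kcal/mol in electronic energy above the separated molecules at ωB97X-D/def2-TZVP//B3LYP-D3(BJ)/def2-SVP in the gas phase. Concerning this height, the blind forecast of 6.0 kcal/mol for the barrier in electronic energy above the separated molecules at ωB97X-D/def2-TZVP//B3LYP-D3(BJ)/def2-SVP in the gas phase came out 12.2 kcal/mol too high.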